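`F/[CH:8]=[CH:6]/[CH2:5][Si:2](F)(F)F`

What does the group on C8 do to the step that carries silicon from C5 to C8, and how does the transition state look with each group?

Both reactions share one skeleton, a chain of C5, C6 and C8 with a trifluorosilyl group on C5 and a double bond between C6 and C8: the fluoro member is `F/[CH:8]=[CH:6]/[CH2:5][Si:2](F)(F)F>>F[C@H:8]([CH:6]=[CH2:5])[Si:2](F)(F)F`, and the 4-methylphenyl member is `Cc1ccc(/[CH:8]=[CH:6]/[CH2:5][Si:2](F)(F)F)cc1>>Cc1ccc([C@H:8]([CH:6]=[CH2:5])[Si:2](F)(F)F)cc1`. In each, Si2-C8 forms and Si2-C5 breaks in the same step, while C5-C6 rises to a double bond and C6-C8 drops to a single bond.

The one change is the group on C8, fluoro in one member and 4-methylphenyl in the other. It stands directly on a reacting atom, the carbon that gains the bond to silicon. Two questions are open: how high is the barrier in each member, and what differs at the transition state?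

The barrier comes up now. The level here is ωB97M-V/def2-TZVP//B3LYP-D3(BJ)/def2-SVP in the gas phase and the kind of energy electronic energy, save where another is named; a barrier is measured from the minimum at the reactant end of the path. For this pair, from the 4-methylphenyl member to the fluoro member the barrier in electronic energy above the minimum at the reactant end of the path at ωB97M-V/def2-TZVP//B3LYP-D3(BJ)/def2-SVP in the gas phase goes up by 5.7 kcal/mol, from 47.5 kcal/mol to 53.2 kcal/mol.

Now the transition states. The charges are IAO charges and the bond orders are of Wiberg's kind, in the IAO basis, at B3LYP-D3(BJ)/def2-SVP. The transition state is central in both members. The group sits on C8. The bond to ask about next is Si2-C8, the forming one, and then Si2-C5, the breaking one. How far has each come? At the transition state of the 4-methylphenyl member, Si2-C8 is less advanced than Si2-C5. Across the pair, the two members are about the same in the mean share of their change in bond order that the two forming and breaking bonds have made and the charge on Si2, all at the transition state.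

What charge does C8, the carbon bearing the changed group, carry? The charge on C8 at the transition state of the fluoro member, -0.03 e, is more positive than that at the transition state of the 4-methylphenyl member, -0.30 e. At C5, the fluoro member shows -0.47 e on C5 at the transition state of the fluoro member, and the 4-methylphenyl member shows -0.45 e on C5 at the transition state of the 4-methylphenyl member.

How evenly do the bonds change? The synchronicity at the transition state of the 4-methylphenyl member, 0.76, is smaller than that at the transition state of the fluoro member, 0.83.

Where does the step end? The reaction energy in electronic energy between the minima at the two ends of the path at ωB97M-V/def2-TZVP//B3LYP-D3(BJ)/def2-SVP in the gas phase for the 4-methylphenyl member, 5.3 kcal/mol, is lower than that for the fluoro member, 8.7 kcal/mol.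

For comparison, the fluoro member has a barrier of 53.6 kcal/mol in electronic energy above the minimum at the reactant end of the path at B3LYP-D3(BJ)/def2-SVP in the gas phase for the fluoro member, and the 4-methylphenyl member has a barrier of 47.2 kcal/mol in electronic energy above the minimum at the reactant end of the path at B3LYP-D3(BJ)/def2-SVP in the gas phase for the 4-methylphenyl member.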